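Groups first, straight off the drawing `C1CC[C:8]2(C1)[O:5][O:4][O:6][CH2:1]2>>[O:6]=[CH2:1].C1CC[C:8](=[O+:5][O-:4])C1`: C8 carries two carbon arms of a cyclopentane ring, C1 is a methylene carbon with two hydrogens, and these two carbons are bonded to each other.

As drawn, from left to right, this step is a cycloreversion of a primary ozonide to a carbonyl oxide and a carbonyl compound.

The reactant has two rings, and they share C8 as a spiro centre. One is the cyclopentane ring, five carbons with C8 among them. The other is the ring with the three oxygens, five atoms in the sequence C8, O5, O4, O6, C1. All its ring bonds are drawn single, and the molecule carries no formal charge. O4 is the middle oxygen, bonded to O5 and O6 and to nothing else. O5 links it to C8, and O6 links it to C1. C8 bears no hydrogen: its four bonds run to O5, C1 and the two neighbouring methylene carbons of the cyclopentane ring. C1 also has four bonds: to O6, to C8 and to its two hydrogens.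

Two bonds break in this step: C8-C1 breaks, and in the same step O4-O6 breaks. Those two cuts divide the ring with the three oxygens into a piece of two atoms, C1 and O6, and a piece of three atoms, C8, O5 and O4. One product is formaldehyde, `[CH2:1]=[O:6]`, where O6-C1 rises to a double bond and C1 keeps its two hydrogens. The other is `[O-:4][O+:5]=[C:8]1CCCC1`, where C8-O5 rises to a double bond, O5 bears a formal positive charge, O4 is a terminal oxygen with a formal negative charge, and the cyclopentane ring stays intact on C8.

Both barriers count from the reactant at its lowest located minimum, at B3LYP-D3(BJ)/def2-SVP in the gas phase, with geometries and harmonic frequencies of that level; in this class one molecule passes through the saddle point. Added here is the change in zero-point energy, the energy that a molecule's vibrations keep even at absolute zero. A correction of -1.8 kcal/mol leads from 13.9 kcal/mol in electronic energy to 12.1 kcal/mol with zero-point energy. Four in five of 32 counted reactions of the class show a correction from -2.3 kcal/mol to -1.8 kcal/mol, median -2.0 kcal/mol. A margin of 0.3 kcal/mol around the electronic barrier less 2.0 kcal/mol took in at least four in five of these reactions: keep it for a further reaction. What the median correction gives here, 11.9 kcal/mol, misses the computed 12.1 kcal/mol by 0.2 kcal/mol: inside the margin.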